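Two small molecules stand on the left of this step. In `c1csc([C:8]#[N+:6][O-:3])c1` the carbon C8 carries a thiophene ring, bonded through the ring carbon next to sulfur. On its other side C8 is triply bonded to N6, which bears a formal positive charge, and O3, at the end of the chain, bears a formal negative charge. In `CC[C:7]#[C:1]C` the two carbons of the triple bond carry different groups: C7 has an ethyl group and C1 a methyl group, and neither carbon has a hydrogen. The two ends of this partner are therefore distinct, and the drawing pairs them with the other molecule in one particular way: `c1csc([C:8]#[N+:6][O-:3])c1.CC[C:7]#[C:1]C>>CC[c:7]1[o:3][n:6][c:8](-c2cccs2)[c:1]1C`

As drawn, from left to right, this step is a 1,3-dipolar cycloaddition of a nitrile oxide to an alkyne.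

The drawing joins C8 to C1 and O3 to C7, so the new bonds are C8-C1 and O3-C7. One links the carbon with the methyl group to the carbon with the thiophene ring, and the other links the carbon with the ethyl group to oxygen. In the drawn product `CC[c:7]1[o:3][n:6][c:8](-c2cccs2)[c:1]1C` the new ring has five members, in the sequence O3, N6, C8, C1, C7, with oxygen and nitrogen as neighbours. C8-N6 and C1-C7 are drawn triple on the left, and on the right both are bonds of the new ring. N6-O3 is a ring bond as well. Every atom of the two reactants is found in the product.

From here on the account rests on the calculation. Energies are given in electronic energy at B3LYP-D3(BJ)/def2-SVP in the gas phase and a barrier is counted from the complex of the two partners, unless something else is named. By bond order is meant the Wiberg bond order in the IAO basis. The path has a single stage.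

Where on this path does the transition state lie? 24% of the stretch of the path in which the bonds change lies before the transition state. How far have the two forming bonds come at that saddle point? Early or late is judged here by the bond orders: on average the two forming bonds have come 19% of their way at the transition state (early under 40%, late over 60%), which makes it early; the place on the way, in per cent of the stretch, is a second measure.

The bonds to look at are C8-C1 and O3-C7, and once 25% of the stretch of the path in which the bonds change lies behind, the electronic energy at B3LYP-D3(BJ)/def2-SVP in the gas phase has come to 18.7 kcal/mol above the complex of the two partners; C8-C1 measures 2.24 Å (bond order 0.26), O3-C7 measures 2.30 Å (0.20).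

How high is the barrier to this step? The calculation puts the climb at a barrier of 18.7 kcal/mol at B3LYP-D3(BJ)/def2-SVP in the gas phase, in electronic energy, above the complex of the two partners. Beside it stands a barrier of 20.7 kcal/mol at ωB97M-V/def2-TZVP//B3LYP-D3(BJ)/def2-SVP in the gas phase, in electronic energy, above the complex of the two partners.

Then, for C8-C1 and O3-C7, once 98% of the stretch of the path in which the bonds change lies behind, the electronic energy at B3LYP-D3(BJ)/def2-SVP in the gas phase has come to 51.5 kcal/mol below the complex of the two partners; C8-C1 measures 1.48 Å (bond order 1.14), O3-C7 measures 1.47 Å (1.03).

The point at 98% of that stretch is not the path's end: its energy stands 20.6 kcal/mol above the minimum at the product end of the path. The calculation gives a reaction energy of -72.1 kcal/mol at B3LYP-D3(BJ)/def2-SVP in the gas phase, in electronic energy, between the minima at the two ends of the path.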